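`C[N:3]([C:5](C1OCCO1)=[O:2])[Si:8](C)(C)C`

On N3 sit a methyl group and a trimethylsilyl group. The neighbouring C5 carries the carbonyl oxygen O2 and a dioxolane ring. The step as drawn is `C[N:3]([C:5](C1OCCO1)=[O:2])[Si:8](C)(C)C>>C/[N:3]=[C:5](\C1OCCO1)[O:2][Si:8](C)(C)C`.

Which bonds must change? Si8-O2 forms and Si8-N3 breaks. N3-C5 rises to a double bond, and C5-O2 drops to a single bond.

As drawn, from left to right, this step is a 1,3-shift of a silyl group from nitrogen to oxygen.

How hard should this move be? The forecaster pictured a cyclic transition state with silicon bound to both nitrogen and oxygen. It reasoned that silicon would tolerate five neighbours well. It also thought that the compressed angle at silicon and the breaking bond to nitrogen would still cost energy.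

Which side should lie lower? The forecaster argued that the new silicon-oxygen bond would be stronger than the old silicon-nitrogen bond, which should favour the product. It reasoned that the product would also give up the amide unit. It thought the dioxolane ring should mildly disfavour the imine carbon. It expected these effects to nearly cancel and to leave the product above the amide.

What does the calculation say about the climb? The level is ωB97M-V/def2-TZVP//B3LYP-D3(BJ)/def2-SVP in the gas phase and the energies are given in electronic energy, unless something else is named; a barrier is counted from the reactant at its lowest located minimum. The saddle point stands at a barrier of 16.9 kcal/mol in electronic energy above the reactant at its lowest located minimum at ωB97M-V/def2-TZVP//B3LYP-D3(BJ)/def2-SVP in the gas phase. The blind forecast of 27.0 kcal/mol for the barrier in electronic energy above the reactant at its lowest located minimum at ωB97M-V/def2-TZVP//B3LYP-D3(BJ)/def2-SVP in the gas phase lies 10.1 kcal/mol over the calculated value.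

What happens to this figure as the kind of energy changes? Zero-point energy brings a barrier of 16.1 kcal/mol in electronic energy with zero-point energy above the reactant at its lowest located minimum at ωB97M-V/def2-TZVP//B3LYP-D3(BJ)/def2-SVP in the gas phase. The next kind brings a barrier of 15.9 kcal/mol in enthalpy above the reactant at its lowest located minimum at ωB97M-V/def2-TZVP//B3LYP-D3(BJ)/def2-SVP in the gas phase. Passing on to the harmonic treatment of entropy brings a barrier of 16.0 kcal/mol in free energy (harmonic, 1 atm) above the reactant at its lowest located minimum at ωB97M-V/def2-TZVP//B3LYP-D3(BJ)/def2-SVP in the gas phase.

The treatment of low modes after Grimme places the entropy of each vibration between that of a harmonic oscillator and that of a free rotor, closer to the rotor the softer the vibration, while zero-point energy and enthalpy stay harmonic. This treatment brings a barrier of 16.2 kcal/mol in free energy (low modes after Grimme, 1 atm) above the reactant at its lowest located minimum at ωB97M-V/def2-TZVP//B3LYP-D3(BJ)/def2-SVP in the gas phase.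

Does the standard state matter? Moving it brings a barrier of 16.0 kcal/mol in free energy (harmonic, 1 M) above the reactant at its lowest located minimum at ωB97M-V/def2-TZVP//B3LYP-D3(BJ)/def2-SVP in the gas phase. The same move with the Grimme treatment brings a barrier of 16.2 kcal/mol in free energy (low modes after Grimme, 1 M) above the reactant at its lowest located minimum at ωB97M-V/def2-TZVP//B3LYP-D3(BJ)/def2-SVP in the gas phase.

From where is the climb counted? The minimum at the reactant end of the path is a starting point of its own. Counting from there gives a barrier of 16.9 kcal/mol in electronic energy above the minimum at the reactant end of the path at ωB97M-V/def2-TZVP//B3LYP-D3(BJ)/def2-SVP in the gas phase.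

Where does the step lead?

The path ends show a 2.9 kcal/mol reaction energy in electronic energy between the minima at the two ends of the path at ωB97M-V/def2-TZVP//B3LYP-D3(BJ)/def2-SVP in the gas phase.

The two sides show a 2.9 kcal/mol reaction energy in electronic energy between the separate, relaxed molecules of the two sides at ωB97M-V/def2-TZVP//B3LYP-D3(BJ)/def2-SVP in the gas phase.

The path ends also show a 4.5 kcal/mol reaction energy in electronic energy between the minima at the two ends of the path at B3LYP-D3(BJ)/def2-SVP in the gas phase.

The blind forecast of 2.0 kcal/mol for the reaction energy in electronic energy between the separate, relaxed molecules of the two sides at ωB97M-V/def2-TZVP//B3LYP-D3(BJ)/def2-SVP in the gas phase lies 0.9 kcal/mol under the calculated value and counts as a hit.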